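`COC[C:7]1=[CH:3][CH:5]=[CH:4][C@@H:6]1[B:1](C)C`

B1-C7 has to be made and B1-C6 has to be broken in the reaction `COC[C:7]1=[CH:3][CH:5]=[CH:4][C@@H:6]1[B:1](C)C>>COC[C:7]1([B:1](C)C)[CH:3]=[CH:5][CH:4]=[CH:6]1`. The step drawn here, read from left to right, is a [1,5]-sigmatropic shift of a boryl group around a cyclopentadiene ring. The reactant is built on a five-membered carbocycle whose ring atoms run C7, C3, C5, C4, C6 and back to C7, with C7 double-bonded to C3 and C5 double-bonded to C4. C6 is the one saturated ring carbon: it carries a hydrogen and boron B1, and it is a stereocentre as drawn. B1 is three-coordinate, bearing two methyl groups besides C6. C7, the ring neighbour of C6, carries a methoxymethyl group as its one substituent outside the ring, and C3, C5 and C4 each carry one hydrogen. In the product, C7 is a saturated ring carbon that bears B1 and the methoxymethyl group, and C6 bears a hydrogen as its one substituent outside the ring. C3-C5 rises to a double bond and C6-C4 rises to a double bond, while C7-C3 drops to a single bond and C5-C4 drops to a single bond. Electronic energies in the gas phase, barriers from the reactant at its lowest located minimum; both levels on geometries from B3LYP-D3(BJ)/def2-SVP. Between B3LYP-D3(BJ)/def2-SVP and ωB97M-V/def2-TZVP this step's barrier moves by -1.5 kcal/mol: from 9.2 kcal/mol to 7.7 kcal/mol. Computed alike, 92 steps of its class show a median move of -0.7 kcal/mol; the middle eight tenths reach from -2.2 kcal/mol to +0.2 kcal/mol: this step lies inside that span. The allowance is larger than the size of the class's median move, -0.7 kcal/mol, and carries more weight; what carries over to a next step computed alike is the barrier at B3LYP-D3(BJ)/def2-SVP plus the class's median, with an allowance of 1.5 kcal/mol, as an estimate of the barrier at ωB97M-V/def2-TZVP: among the steps counted the allowance covered eight of ten or more. The bare distance between this step's two barriers is 1.5 kcal/mol; with the median added the sum reads 8.5 kcal/mol and misses by 0.8 kcal/mol: within the allowance. This step is itself among the 92 steps counted.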